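`CO[C-:1]([CH:5]=[CH2:9])[N+:8]#[C:2]C>>CO[C:1]1=[CH:5][CH2:9][C:2](C)=[N:8]1`

`C[C:2]#[N+:8][C-:1](c1ccoc1)[CH:5]=[CH2:9]>>C[C:2]1=[N:8][C:1](c2ccoc2)=[CH:5][CH2:9]1`

One class holds both reactions shown: taken from left to right as drawn, either one is a 1,5-electrocyclisation of a C-vinyl nitrile ylide.

The methoxy member and the 3-furyl member share the same frame of five atoms: C1, C5, C9, C2 and N8, with a methyl group on C2. On the left-hand side of each stands an open chain. C5 and C9 form a vinyl group on C1, C1 is bonded to N8 and carries the formal negative charge, and N8 carries the formal positive charge and a triple bond to C2. On the right-hand side of each stands a neutral five-membered ring with one nitrogen in it. The one new bond, C2-C9, closes this ring, joining the end carbon of the vinyl group to the carbon that bears the methyl group. No bond is gone outright in the drawing. C5-C9 drops to a single bond, and C1-C5 rises to a double bond. The triple bond between N8 and C2 is drawn as a double bond on the right. The one group that is changed stands on C1: a methoxy group, bound through its oxygen, in the methoxy member, and a furan ring, bound through a ring carbon, in the 3-furyl member. On both sides it sits directly on C1, an atom whose bonds change, next to C5 and N8.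

Neither the level nor the medium changes: each number is a reaction energy at B3LYP-D3(BJ)/def2-SVP in the gas phase; which member has the lower, that is the more negative, reaction energy is said only for differences above 1.0 kcal/mol; either member's reaction energy is a difference between the reactant and the product, each at its lowest located minimum: right-hand side less left-hand side; the same structures, optimised at B3LYP-D3(BJ)/def2-SVP, are used for both kinds of energy, and the harmonic frequencies come from that level; the conditions behind a free energy are an ideal gas at 1 atm for each molecule, and 298.15 K.

In electronic energy the reaction energy of the methoxy member is -45.8 kcal/mol and that of the 3-furyl member -43.8 kcal/mol; the methoxy member's reaction energy is the lower of the two, by 2.0 kcal/mol.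

In free energy, -41.8 kcal/mol is computed as the reaction energy of the methoxy member, -40.1 kcal/mol as that of the 3-furyl member; the two differ by 1.7 kcal/mol, with the methoxy member the lower.

The 3-furyl member's reaction energy less the methoxy member's equals the energy of an exchange on paper, in which the 3-furyl member's reaction runs forwards and the methoxy member's backwards.

As the kind of energy changes, the methoxy member's reaction energy shifts by +4.0 kcal/mol, the 3-furyl member's by +3.7 kcal/mol: the difference goes from +2.0 kcal/mol to +1.7 kcal/mol, a change of 0.3 kcal/mol.

From 98 reactions of this class 112 pairs were formed and counted: one reaction energy shifts by 3.9 kcal/mol and a pair's difference by 0.6 kcal/mol (median sizes); in eight pairs out of ten the difference changes by 1.1 kcal/mol at most; a lower member is named in electronic energy in 81 pairs; in free energy that member stays lower in 78, gives way in none, and the call is too close in 3; that count includes this pair.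

If a further pair from the class is to be judged, the difference in free energy can be put equal to the one in electronic energy, a rule that is off by 1.1 kcal/mol or less eight times out of ten; of the 81 ranked pairs the ranking survives in 78; one reaction energy alone shifts by 3.9 kcal/mol in the median, at least double the 0.6 kcal/mol of a difference; agreement between the two settings is counted; the accuracy of the harmonic treatment is a separate matter.

Carried over unchanged, this pair's difference would be off by 0.3 kcal/mol, within the 1.1 kcal/mol allowed; the ranking is the same both times: the methoxy member lies lower in electronic energy and in free energy.

How often such an estimate holds was counted on some computed cases of the class; for further cases it may hold less often.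

With the geometries unchanged, a better level, ωB97M-V/def2-TZVP, gives electronic reaction energies of -54.4 kcal/mol for the methoxy member and -53.1 kcal/mol for the 3-furyl member.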